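`FC(F)(F)c1cs[c:9]([N:2]=[N+:7]=[N-:5])[n:3]1>>FC(F)(F)c1cs[c:9]2[n:2][n:7][n:5][n:3]12`

`COC(=O)c1cs[c:9]([N:2]=[N+:7]=[N-:5])[n:3]1>>COC(=O)c1cs[c:9]2[n:2][n:7][n:5][n:3]12`

The two reactions drawn here belong to one class: read from left to right, each is an azide-tetrazole ring closure.

One group is swapped: the trifluoromethyl member has a trifluoromethyl group on a ring carbon, and the methoxycarbonyl member has a methoxycarbonyl group on that same carbon. The rest of the two drawings is identical. Each reactant is a thiazole, a five-membered ring holding one sulfur and one nitrogen, with an azide chain on the ring carbon between those two atoms. Labels, for later: that carbon is C9, the ring nitrogen is N3, and the chain runs N2, N7, N5 outward from C9, with N5 as its free end. In both members the free end bonds to the ring nitrogen: N3-N5 forms, and no bond breaks as drawn. With localised bonds drawn, C9-N3 and N2-N7 each drop to a single bond and C9-N2 rises to a double bond. The changed group stands on the other ring carbon bonded to N3, next to a reacting atom; its own ring carbon forms and breaks no bond. Each product is a tetrazole fused to the thiazole: two five-membered rings sharing one bond, with the group still in its place.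

No structure is optimised anew in the solvent model: the geometries are the gas-phase ones; two barriers that lie 1.0 kcal/mol or less apart count as too close to call; electronic energy and the level B3LYP-D3(BJ)/def2-SVP apply to every barrier here; for either member a barrier is the height above the reactant at its lowest located minimum.

In the gas phase, the trifluoromethyl member has a barrier of 26.4 kcal/mol and the methoxycarbonyl member one of 24.8 kcal/mol; between the two lies a gap of 1.6 kcal/mol, the methoxycarbonyl member being the lower.

In a conductor-like polarizable continuum model of acetonitrile the barrier is 25.7 kcal/mol for the trifluoromethyl member and 24.4 kcal/mol for the methoxycarbonyl member, a gap of 1.3 kcal/mol with the methoxycarbonyl member as the lower.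

Set against the gas phase, the conductor-like model of acetonitrile moves the trifluoromethyl member's barrier by -0.7 kcal/mol and the methoxycarbonyl member's by -0.4 kcal/mol; the gap, the methoxycarbonyl member's barrier less the trifluoromethyl member's, goes from -1.6 kcal/mol to -1.3 kcal/mol: a move of 0.3 kcal/mol.

Among 442 counted pairs that 386 reactions of the class form, the sizes of the moves have these medians: 1.0 kcal/mol for a barrier, 0.3 kcal/mol for a gap; for eight of ten gaps the move is 0.5 kcal/mol or less; 85 of the pairs have a gap that is called in the gas phase: in the conductor-like model of acetonitrile the order is kept in 62 of these, turned round in none and too close to call in 23; this pair is one of those counted.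

Turning to a further pair of the class, carry the gap over from the gas phase to the conductor-like model of acetonitrile unchanged and allow 0.5 kcal/mol, which covers eight cases of ten; the barriers themselves move at least twice as far: 1.0 kcal/mol in the median against 0.3 kcal/mol; what is counted is what the change of medium does to a pair's gap, not the error of the continuum model.

The gap of this pair moves by 0.3 kcal/mol, which lies within the 0.5 kcal/mol that covers eight cases of ten; and the order stands: the lower barrier is the methoxycarbonyl member's in the gas phase and in the conductor-like model of acetonitrile.

How often such an estimate holds was counted on some computed cases of the class; for further cases it may hold less often.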